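`C/[CH:7]=[CH:8]/[CH:9]=[CH2:2].C1CC([CH:1]=[O:6])C1`

Study notes, hetero step. C7, one end of the diene, carries a methyl group, and C2 at the other end is a bare methylene. The inner carbons C8 and C9 each carry one hydrogen. C1, the aldehyde carbon, carries a cyclobutyl group and is double-bonded to O6.

As drawn: `C/[CH:7]=[CH:8]/[CH:9]=[CH2:2].C1CC([CH:1]=[O:6])C1>>C[C@@H:7]1[CH:8]=[CH:9][CH2:2][O:6][C@@H:1]1C1CCC1`.

The step drawn here, read from left to right, is a hetero-Diels-Alder reaction of a diene with a heterodienophile.

C7-C1 and C2-O6 form, so a six-membered ring closes. C8-C9 rises to a double bond, while C7-C8, C9-C2 and C1-O6 each drop to a single bond. The saddle point is endo, with cyclobutyl as the reference group, and the reacting atoms make a ring of six atoms.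

How high should this be from the structures alone? The forecaster reasoned that a carbonyl with no catalyst or acid present would be a modest electrophile and the alkyl-substituted diene a modest nucleophile. It reasoned that the electronic match would be weak. The methyl on C7 and the cyclobutyl on C1 would have to pass close to each other as C7-C1 formed, and the forecaster expected that to push the barrier up further. Trading the carbonyl pi bond and a carbon-carbon pi bond for two single bonds was expected to release energy. The forecaster argued that the gain should be smaller than in an all-carbon cycloaddition, since the carbonyl pi bond was strong and the neighbouring ring substituents would cost energy.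

Now the numbers. From here on, the level is ωB97M-V/def2-TZVP//B3LYP-D3(BJ)/def2-SVP in the gas phase, the energies are given in electronic energy and a barrier is counted from the separated molecules, unless something else is named. The calculation finds a barrier that comes to 26.0 kcal/mol in electronic energy above the separated molecules at ωB97M-V/def2-TZVP//B3LYP-D3(BJ)/def2-SVP in the gas phase. The blind forecast of 31.0 kcal/mol for the barrier in electronic energy above the separated molecules at ωB97M-V/def2-TZVP//B3LYP-D3(BJ)/def2-SVP in the gas phase was 5.0 kcal/mol too high.

That is the bare electronic figure, so next come the other kinds of energy. Zero-point energy is the vibrational energy a molecule keeps even in its lowest state. Including it, the same saddle point shows a barrier that comes to 28.5 kcal/mol in electronic energy with zero-point energy above the separated molecules at ωB97M-V/def2-TZVP//B3LYP-D3(BJ)/def2-SVP in the gas phase. Enthalpy brings a barrier that comes to 27.3 kcal/mol in enthalpy above the separated molecules at ωB97M-V/def2-TZVP//B3LYP-D3(BJ)/def2-SVP in the gas phase. Free energy gives a barrier that comes to 42.3 kcal/mol in free energy (harmonic, 1 atm) above the separated molecules at ωB97M-V/def2-TZVP//B3LYP-D3(BJ)/def2-SVP in the gas phase. Changing the treatment of the low modes brings a barrier that comes to 42.6 kcal/mol in free energy (low modes after Grimme, 1 atm) above the separated molecules at ωB97M-V/def2-TZVP//B3LYP-D3(BJ)/def2-SVP in the gas phase. Switching the standard state on the harmonic free energy shows a barrier that comes to 40.4 kcal/mol in free energy (harmonic, 1 M) above the separated molecules at ωB97M-V/def2-TZVP//B3LYP-D3(BJ)/def2-SVP in the gas phase. Both changes at once give a barrier that comes to 40.8 kcal/mol in free energy (low modes after Grimme, 1 M) above the separated molecules at ωB97M-V/def2-TZVP//B3LYP-D3(BJ)/def2-SVP in the gas phase.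

Then the level of theory, on unchanged geometries. Level after level on the same structures (the saddle point and the minima on both sides, from B3LYP-D3(BJ)/def2-SVP), the barrier in electronic energy above the separated molecules in the gas phase reads 20.7 kcal/mol at B3LYP-D3(BJ)/def2-SVP, 21.8 kcal/mol at M06-2X/6-31G(d), 25.6 kcal/mol at M06-2X/def2-TZVP, 26.0 kcal/mol at ωB97X-D/6-311+G(d,p) and 26.0 kcal/mol at ωB97M-V/def2-TZVP. Against the geometry's own level, from B3LYP-D3(BJ)/def2-SVP to M06-2X/6-31G(d)//B3LYP-D3(BJ)/def2-SVP the barrier, counted from the separated molecules, rises by 1.1 kcal/mol; both barriers are in electronic energy in the gas phase. Next, from B3LYP-D3(BJ)/def2-SVP to M06-2X/def2-TZVP//B3LYP-D3(BJ)/def2-SVP the barrier, counted from the separated molecules, rises by 4.9 kcal/mol; both barriers are in electronic energy in the gas phase. Last, from B3LYP-D3(BJ)/def2-SVP to ωB97X-D/6-311+G(d,p)//B3LYP-D3(BJ)/def2-SVP the barrier, counted from the separated molecules, rises by 5.3 kcal/mol; both barriers are in electronic energy in the gas phase.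

Where does the step lead? The path closes on a reaction energy of -17.3 kcal/mol in electronic energy between the minima at the two ends of the path at ωB97M-V/def2-TZVP//B3LYP-D3(BJ)/def2-SVP in the gas phase. The geometry's own level has a reaction energy of -15.2 kcal/mol in electronic energy between the minima at the two ends of the path at B3LYP-D3(BJ)/def2-SVP in the gas phase. The separated molecules show a reaction energy of -25.4 kcal/mol in electronic energy between the separate, relaxed molecules of the two sides at ωB97M-V/def2-TZVP//B3LYP-D3(BJ)/def2-SVP in the gas phase. The blind forecast of -18.0 kcal/mol for the reaction energy in electronic energy between the separate, relaxed molecules of the two sides at ωB97M-V/def2-TZVP//B3LYP-D3(BJ)/def2-SVP in the gas phase was 7.4 kcal/mol too high.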